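Which bonds have to be made and broken in `C[CH:7]=[O:2].C=[C:6](C)[CH:9]=O>>C=[C:6](C)[C@@H:7](C)[O:2][CH:9]=O`, and how high is the barrier of this step?

Sorted by what happens to the bonds, this step stands with steps that start from two molecules, from a public data set, recomputed alike, in which likewise a carbon-carbon bond forms, a carbon-oxygen bond forms, a carbon-carbon bond breaks and a carbon-oxygen double bond becomes a single bond. For the class it counts which bonds change and which of them share an atom, nothing else in the molecules; no member has more than 10 non-hydrogen atoms.

C6-C7 and C9-O2 have to be made, C6-C9 has to be broken, and C7-O2 drops to a single bond. Acetaldehyde contributes C7 and O2: C7 is its carbonyl carbon, bearing a methyl group and a hydrogen, and O2 is its carbonyl oxygen, bonded to C7 alone. Methacrolein contributes C6 and C9, which are joined to each other by a single bond. C6 is an alkene carbon, bearing a methyl group and a double bond to a methylene end. C9 is the aldehyde carbon, bearing a hydrogen and a double bond to an oxygen of its own that carries no label. At the saddle point C6, C7, O2 and C9, two atoms from each molecule, form a ring of four atoms. The product is a formate ester: C6 now bears C7 in place of C9, C9 now bears O2 in place of C6, and C7, with its hydrogen, its methyl group, O2 and C6, is a stereocentre as drawn.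

The geometries come from B3LYP-D3(BJ)/def2-SVP; the barriers, electronic energies in the gas phase, count from the separated molecules. This step's barrier is 58.5 kcal/mol at B3LYP-D3(BJ)/def2-SVP and 61.7 kcal/mol at ωB97M-V/def2-TZVP: it moves by +3.2 kcal/mol. That move has a median of +3.8 kcal/mol in its class (73 steps computed alike) and runs from +2.1 kcal/mol to +5.8 kcal/mol in eight of ten: this step lies inside that span. For a next step computed alike expect the barrier at ωB97M-V/def2-TZVP within 2.0 kcal/mol of its barrier at B3LYP-D3(BJ)/def2-SVP plus the class's median: it held in eight of ten or more of these steps. If nothing is added, this step's barrier at B3LYP-D3(BJ)/def2-SVP is 3.2 kcal/mol off the one at ωB97M-V/def2-TZVP; the class's median added gives a sum of 62.3 kcal/mol, 0.6 kcal/mol away: within the allowance. This step belongs to the 73 steps counted.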